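Note to self, start from the drawing: `CC(C)O[C:5]1=[C:2](Cl)[CH2:3][S:8](=O)(=O)[CH2:7]1>>CC(C)O[C:5]([C:2](Cl)=[CH2:3])=[CH2:7].O=[S:8]=O`. The left side is one five-membered ring of C5, C2, C3, S8 and C7. S8 carries two oxo oxygens and stands between two methylene carbons, C3 and C7. C5 and C2 are the ring carbons joined by the double bond; C5 bears the isopropoxy group through its oxygen, and C2 bears the chlorine. So each methylene carbon has a carbon of the double bond next to it: C7 stands beside the carbon with the isopropoxy group, C3 beside the carbon with the chlorine. On the right stand sulfur dioxide and an open chain of four carbons in a row, C7, C5, C2, C3, with both groups still in place.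

Bond count from the two sides: C3-S8 and C7-S8 break. C3-C2 rises to a double bond, C5-C7 rises to a double bond, and C2-C5 drops to a single bond. As drawn, from left to right, this step is a cheletropic loss of sulfur dioxide from a 3-sulfolene to a diene.

The saddle point and the minima on both sides were optimised at B3LYP-D3(BJ)/def2-SVP in the gas phase; every other level below is a single point on those structures. Open questions for these notes: how high is the saddle point at the geometry's own level? What does each other level give for the same structures? How far does each of those numbers stand from the geometry's own one?

For the energies, what follows is electronic energy at B3LYP-D3(BJ)/def2-SVP in the gas phase wherever nothing else is named, with each barrier counted from the reactant at its lowest located minimum. The saddle point stands at an 18.2 kcal/mol barrier in electronic energy above the reactant at its lowest located minimum at B3LYP-D3(BJ)/def2-SVP in the gas phase.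

Now the other levels, one functional after another. The next single point gives a 17.9 kcal/mol barrier in electronic energy above the reactant at its lowest located minimum at B3LYP/def2-SVP//B3LYP-D3(BJ)/def2-SVP in the gas phase. Next comes a 26.7 kcal/mol barrier in electronic energy above the reactant at its lowest located minimum at ωB97X-D/def2-SVP//B3LYP-D3(BJ)/def2-SVP in the gas phase. The same functional with the other basis set gives a 27.5 kcal/mol barrier in electronic energy above the reactant at its lowest located minimum at ωB97X-D/6-311+G(d,p)//B3LYP-D3(BJ)/def2-SVP in the gas phase. The remaining level gives a 32.4 kcal/mol barrier in electronic energy above the reactant at its lowest located minimum at ωB97M-V/def2-TZVP//B3LYP-D3(BJ)/def2-SVP in the gas phase.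

Now the reaction energies, in the same order. The geometry's own level has a reaction energy in electronic energy between the separate, relaxed molecules of the two sides at B3LYP-D3(BJ)/def2-SVP in the gas phase that comes to 5.1 kcal/mol. Next stands a reaction energy in electronic energy between the separate, relaxed molecules of the two sides at B3LYP/def2-SVP//B3LYP-D3(BJ)/def2-SVP in the gas phase that comes to -2.7 kcal/mol. Then comes a reaction energy in electronic energy between the separate, relaxed molecules of the two sides at ωB97X-D/def2-SVP//B3LYP-D3(BJ)/def2-SVP in the gas phase that comes to 9.2 kcal/mol. The other basis set gives a reaction energy in electronic energy between the separate, relaxed molecules of the two sides at ωB97X-D/6-311+G(d,p)//B3LYP-D3(BJ)/def2-SVP in the gas phase that comes to 9.7 kcal/mol. The remaining level gives a reaction energy in electronic energy between the separate, relaxed molecules of the two sides at ωB97M-V/def2-TZVP//B3LYP-D3(BJ)/def2-SVP in the gas phase that comes to 14.6 kcal/mol.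

Last, the shifts of the barrier against the geometry's own level, again in that order. In electronic energy in the gas phase, the change from B3LYP-D3(BJ)/def2-SVP to B3LYP/def2-SVP//B3LYP-D3(BJ)/def2-SVP moves the barrier, counted from the reactant at its lowest located minimum, by 0.3 kcal/mol, which counts as about the same. Next, in electronic energy in the gas phase, the change from B3LYP-D3(BJ)/def2-SVP to ωB97X-D/def2-SVP//B3LYP-D3(BJ)/def2-SVP raises the barrier, counted from the reactant at its lowest located minimum, by 8.5 kcal/mol. With the other basis set, in electronic energy in the gas phase, the change from B3LYP-D3(BJ)/def2-SVP to ωB97X-D/6-311+G(d,p)//B3LYP-D3(BJ)/def2-SVP raises the barrier, counted from the reactant at its lowest located minimum, by 9.3 kcal/mol. Finally, in electronic energy in the gas phase, the change from B3LYP-D3(BJ)/def2-SVP to ωB97M-V/def2-TZVP//B3LYP-D3(BJ)/def2-SVP raises the barrier, counted from the reactant at its lowest located minimum, by 14.2 kcal/mol.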